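`O=c1o[cH:2][cH:9][cH:4][c:5]1F.OC[C:6]#[CH:1]`

Let us start at the board with what is drawn. Fluorine sits on C5 of the ring, right beside the carbonyl carbon, and the ring oxygen sits next to C2. On the alkyne, C6 bears the hydroxymethyl group and C1 bears a hydrogen. We write the whole step out: `O=c1o[cH:2][cH:9][cH:4][c:5]1F.OC[C:6]#[CH:1]>>O=C1O[C@H:2]2[CH:9]=[CH:4][C@:5]1(F)[C:6](CO)=[CH:1]2`.

As drawn, from left to right, this step is a Diels-Alder reaction of a 2-pyrone with an alkyne.

Two bonds form, C5-C6 and C2-C1, and the ring oxygen and the carbonyl carbon end up as a bridge between C2 and C5. On the other side of the ring, C9-C2 and C5-C4 drop to single bonds, and C4-C9 rises to a double bond; in the alkyne, C6-C1 drops from a triple to a double bond.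

What would one expect from these structures alone? The forecaster reasoned that nothing would be expelled here, and it concluded that there should be a single pericyclic event with one transition state and no intermediate. It argued that the ring would have to give up its delocalisation. It assumed that the two partners would lack a strong donor-acceptor match. Both points should weigh on the barrier. The forecaster reasoned that the ring oxygen would feed density into C2 (probably a mistake, as its donation enriches C9 and C5 rather than C2) and that C1 would be the open end of the alkyne. It expected C5-C6 to come second, since C5 would become a fully substituted centre. The forecaster judged that the loss of ring delocalisation would hold back the energy released, and it concluded that the transition state should be central.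

Now we follow the path, and we fix our terms for it: barriers are counted from the complex of the two partners; unless something else is named they are given in electronic energy, in the gas phase, at B3LYP-D3(BJ)/def2-SVP. Bond orders are Wiberg bond orders in the IAO basis.

Let us watch the two contacts C5-C6 and C2-C1: 24% into the stretch of the path in which the bonds change, the electronic energy at B3LYP-D3(BJ)/def2-SVP in the gas phase stands at 24.0 kcal/mol above the complex of the two partners; C5-C6 is 2.48 Å long (bond order 0.13), C2-C1 is 2.30 Å long (0.20).

Where does the transition state lie? The transition state comes at 38% of the stretch of the path in which the bonds change. The blind forecast that the transition state would be central does not hold: judged by how far the bond changes have come at the transition state, 33% on average (under 40% early, over 60% late), the transition state is early; the per cent of the stretch says where it lies on the way, which is another measure.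

How high is it? The calculation gives a barrier in electronic energy above the complex of the two partners at ωB97M-V/def2-TZVP//B3LYP-D3(BJ)/def2-SVP in the gas phase that comes to 28.0 kcal/mol. The path itself has a barrier in electronic energy above the complex of the two partners at B3LYP-D3(BJ)/def2-SVP in the gas phase that comes to 26.6 kcal/mol. The blind forecast of 27.0 kcal/mol for the barrier in electronic energy above the complex of the two partners at B3LYP-D3(BJ)/def2-SVP in the gas phase came out 0.4 kcal/mol too high, which counts as a hit.

Now we take the two new bonds one at a time. C2-C1 reaches half of its change at 44% of the stretch of the path in which the bonds change. C5-C6 reaches half of its change at 56% of that stretch. As for the sequence, the blind forecast that C2-C1 would change before C5-C6 along the path has the numbers leaning in its favour: they put C2-C1 ahead, though not by enough on every measure for a firm call. The shape of the profile is quickly told: the forecast that the path would run in one stage holds: the path has a single stage.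

Back to the contacts C5-C6 and C2-C1 once more: 76% into the stretch of the path in which the bonds change, the electronic energy at B3LYP-D3(BJ)/def2-SVP in the gas phase stands at 1.8 kcal/mol above the complex of the two partners; C5-C6 is 1.97 Å long (bond order 0.69), C2-C1 is 1.64 Å long (0.90).

At 76% of that stretch the path is not yet at its end: the energy there lies 31.0 kcal/mol above the minimum at the product end of the path. For the whole step we have a reaction energy in electronic energy between the minima at the two ends of the path at B3LYP-D3(BJ)/def2-SVP in the gas phase that comes to -29.2 kcal/mol.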